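Read the atom labels in `CC[n:9]1[n:3][c:1](-c2ccc(Cl)cc2)[o:5][c:4]1=O>>CC[N-:9][N+:3]#[C:1]c1ccc(Cl)cc1.O=[C:4]=[O:5]` for the bonds that have to be made and broken. As drawn, from left to right, this step is a loss of carbon dioxide from a 1,3,4-oxadiazol-2(3H)-one to a nitrile imine. C1-O5 and N9-C4 are the two bonds that break, and no bond forms between atoms that were apart on the reactant side.

The reactant `CC[n:9]1[n:3][c:1](-c2ccc(Cl)cc2)[o:5][c:4]1=O` is one neutral molecule built on a five-membered ring of two nitrogens, two carbons and one oxygen. Along that ring, N9 is bonded to N3 and to C4, N3 to C1, C1 to O5, and O5 to C4. N9 carries an ethyl group. C1 carries a para-chlorophenyl group, a benzene ring with chlorine opposite the point of attachment. C4 carries a carbonyl oxygen outside the ring, an atom with no label.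

The ring atoms divide between two separate molecules on the product side: N9, N3 and C1 in one, C4 and O5 in the other. The second of these is carbon dioxide, `O=[C:4]=[O:5]`, with C4 between O5 and the unlabelled oxygen; C4-O5 rises to a double bond. The first is the nitrile imine `CC[N-:9][N+:3]#[C:1]c1ccc(Cl)cc1`, an open chain that runs from the ethyl group through N9 and N3 to C1 and its para-chlorophenyl group. C1-N3 is drawn there as a triple bond. N9 bears a formal negative charge and N3 a formal positive charge, and these two cancel to leave the molecule neutral overall.

Electronic energies in the gas phase are used throughout; one set of geometries, optimised at B3LYP-D3(BJ)/def2-SVP, serves both levels; a reaction energy is the difference between the separate, relaxed molecules of the two sides. At M06-2X/def2-TZVP this step's reaction energy is 51.7 kcal/mol; at ωB97M-V/def2-TZVP it is 53.4 kcal/mol: a shift of +1.7 kcal/mol. For this class (111 counted steps), the median shift is +2.5 kcal/mol and eight of ten fall between +1.6 kcal/mol and +3.8 kcal/mol; among those counted, this step lies inside that span. With a further step of this class in hand, add 2.5 kcal/mol to the value at M06-2X/def2-TZVP, and the result estimates its reaction energy at ωB97M-V/def2-TZVP, give or take 1.3 kcal/mol (how far the span above reaches from its median); such a margin covers the move from one level to the other and says nothing of the error left at the second. Worked on this step, 51.7 kcal/mol plus 2.5 kcal/mol makes 54.2 kcal/mol; at ωB97M-V/def2-TZVP the calculation gives 53.4 kcal/mol, 0.8 kcal/mol away, inside the margin.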